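`C[N+:6](=[CH2:9])[N-:7]C(=O)C(F)(F)F.Fc1cc(F)cc([C:2]#[CH:5])c1`

On one side of the drawing, the positively charged N6 carries a methyl group and the methylene end C9, and the negatively charged N7 next to it carries a trifluoroacetyl group. On the other side, the alkyne ends in the terminal carbon C5, which bears a hydrogen, while the internal carbon C2 bears a difluorophenyl ring. The step as drawn is `C[N+:6](=[CH2:9])[N-:7]C(=O)C(F)(F)F.Fc1cc(F)cc([C:2]#[CH:5])c1>>C[N:6]1[CH2:9][CH:5]=[C:2](c2cc(F)cc(F)c2)[N:7]1C(=O)C(F)(F)F`. As drawn, from left to right, this step is a 1,3-dipolar cycloaddition of an azomethine imine to an alkyne. The new bonds are C9-C5 and N7-C2, and C9-N6 drops to a single bond. The product holds a five-membered ring.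

The forecaster reasoned that the trifluoroacetyl group on N7 would draw the negative charge into its carbonyl and leave the dipole less nucleophilic. It reasoned that the fluorinated ring would pull electron density from the alkyne and, mistakenly, that this would make it a weak partner for the electron-rich end of the dipole, though such a pull makes an alkyne a better partner for that end. The forecaster argued that both effects should lift the barrier. For the energy of the whole step, the forecaster reasoned that two new sigma bonds would replace a carbon-carbon pi bond of the alkyne and the pi system of the dipole. The product should keep conjugation across the aryl ring, the new double bond and the acylated nitrogen. The forecaster mistakenly held that loss of the charge separation of the dipole should trim that gain, though losing charge separation in itself tends to add to the gain.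

How high is the barrier, and in which kind of energy? To fix the terms, here the level is ωB97M-V/def2-TZVP//B3LYP-D3(BJ)/def2-SVP in the gas phase, energies are told in electronic energy and a barrier is measured from the separated molecules, save where something else is named. The calculation finds a 10.7 kcal/mol barrier at ωB97M-V/def2-TZVP//B3LYP-D3(BJ)/def2-SVP in the gas phase, in electronic energy, above the separated molecules. The blind forecast of 18.0 kcal/mol for the barrier in electronic energy above the separated molecules at ωB97M-V/def2-TZVP//B3LYP-D3(BJ)/def2-SVP in the gas phase turned out 7.3 kcal/mol too high.

Other kinds of energy put other numbers on the same saddle point. Zero-point energy is the vibrational energy that a molecule retains even in its lowest vibrational state. With that term included, the saddle point shows an 11.3 kcal/mol barrier at ωB97M-V/def2-TZVP//B3LYP-D3(BJ)/def2-SVP in the gas phase, in electronic energy with zero-point energy, above the separated molecules. Enthalpy comes next, with an 11.1 kcal/mol barrier at ωB97M-V/def2-TZVP//B3LYP-D3(BJ)/def2-SVP in the gas phase, in enthalpy, above the separated molecules. Free energy brings a 24.7 kcal/mol barrier at ωB97M-V/def2-TZVP//B3LYP-D3(BJ)/def2-SVP in the gas phase, in free energy (harmonic, 1 atm), above the separated molecules. At B3LYP-D3(BJ)/def2-SVP in the gas phase, free energy (harmonic, 1 atm) in place of electronic energy raises the barrier, counted from the separated molecules, by 14.0 kcal/mol. A separate treatment of the low modes gives a 25.7 kcal/mol barrier at ωB97M-V/def2-TZVP//B3LYP-D3(BJ)/def2-SVP in the gas phase, in free energy (low modes after Grimme, 1 atm), above the separated molecules. A change of standard state leads to a 22.8 kcal/mol barrier at ωB97M-V/def2-TZVP//B3LYP-D3(BJ)/def2-SVP in the gas phase, in free energy (harmonic, 1 M), above the separated molecules. With both changes in place, the calculation settles on a 23.9 kcal/mol barrier at ωB97M-V/def2-TZVP//B3LYP-D3(BJ)/def2-SVP in the gas phase, in free energy (low modes after Grimme, 1 M), above the separated molecules.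

Where does the step lead? The step has a -58.6 kcal/mol reaction energy at ωB97M-V/def2-TZVP//B3LYP-D3(BJ)/def2-SVP in the gas phase, in electronic energy, between the separate, relaxed molecules of the two sides. The blind forecast of -50.0 kcal/mol for the reaction energy in electronic energy between the separate, relaxed molecules of the two sides at ωB97M-V/def2-TZVP//B3LYP-D3(BJ)/def2-SVP in the gas phase turned out 8.6 kcal/mol too high. The path has a -45.5 kcal/mol reaction energy at ωB97M-V/def2-TZVP//B3LYP-D3(BJ)/def2-SVP in the gas phase, in electronic energy, between the minima at the two ends of the path. The path also carries a -44.7 kcal/mol reaction energy at B3LYP-D3(BJ)/def2-SVP in the gas phase, in electronic energy, between the minima at the two ends of the path.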